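`Br[C:4]([CH:7]=[CH2:8])=[CH2:3].FC(F)[CH:6]=[O:1]`

What happens to the barrier of this ring closure when the bromo group on C4 of the diene is replaced by a trimethylsilyl group?

The bromo member is drawn as `Br[C:4]([CH:7]=[CH2:8])=[CH2:3].FC(F)[CH:6]=[O:1]>>FC(F)[C@@H:6]1[CH2:8][CH:7]=[C:4](Br)[CH2:3][O:1]1`. The trimethylsilyl member takes the diene `[CH2:8]=[CH:7][C:4](=[CH2:3])[Si](C)(C)C` and the same aldehyde `[O:1]=[CH:6]C(F)F`. The carbonyl carbon C6 carries the difluoromethyl group, and the carbonyl oxygen O1 carries no group. The varied group stands on C4, an inner carbon of the diene. C4 takes part in neither forming bond, yet it stands directly next to C3. Two bonds form: C8-C6 joins the diene end beside C7 to the carbonyl carbon, and C3-O1 joins the diene end beside C4 to the oxygen. In the same step C6-O1, C4-C3 and C8-C7 each drop to a single bond, and C7-C4 rises to a double bond.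

The forecaster reasoned that electron density would flow from the diene into the carbonyl. It expected positive charge to build on C3 and C7 while the carbon-oxygen bond was still long. The forecaster thought that bromine would pull density out of the diene and destabilize the charge on C3. The forecaster thought that the trimethylsilyl group would raise the donor level of the diene and ease that charge. The forecaster expected the trimethylsilyl member to have the lower barrier, and it guessed a figure for the gap.

The setting, unless another is named: electronic energy, ωB97M-V/def2-TZVP//B3LYP-D3(BJ)/def2-SVP, the gas phase, with a barrier measured from the separated molecules. Concerning the direction of the effect, the blind forecast that the trimethylsilyl member would have the lower barrier holds: the barrier in electronic energy above the separated molecules at ωB97M-V/def2-TZVP//B3LYP-D3(BJ)/def2-SVP in the gas phase for the bromo member, 20.8 kcal/mol, is higher than that for the trimethylsilyl member, 17.1 kcal/mol. The blind forecast of 2.0 kcal/mol for the gap by which the trimethylsilyl member would lie below the other, both barriers taken in electronic energy above the separated molecules at ωB97M-V/def2-TZVP//B3LYP-D3(BJ)/def2-SVP in the gas phase, came out 1.7 kcal/mol too small, which counts as a hit. In the calculation, the barrier in electronic energy above the separated molecules at ωB97M-V/def2-TZVP//B3LYP-D3(BJ)/def2-SVP in the gas phase of the trimethylsilyl member lies 3.7 kcal/mol below that of the bromo member.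

The group on C4 stands next to C3. The bond to ask about next is C3-O1, then C8-C6 at the other end of the diene. How long is each forming bond at the transition state, and how far has each come? By bond order is meant the Wiberg bond order in the IAO basis, at B3LYP-D3(BJ)/def2-SVP. The two members are about the same in the C8-C6 distance, the C3-O1 distance, the mean share of their change in bond order that the two forming bonds have made and the synchronicity, all at the transition state. Along the path, the transition state is early in both members.

The step ends in the six-membered rings `FC(F)[C@@H]1CC=C(Br)CO1` and `C[Si](C)(C)C1=CC[C@H](C(F)F)OC1`, with the varied group on the ring double bond. For where the step ends, the reaction energy in electronic energy between the separate, relaxed molecules of the two sides at ωB97M-V/def2-TZVP//B3LYP-D3(BJ)/def2-SVP in the gas phase for the trimethylsilyl member, -36.3 kcal/mol, is lower than that for the bromo member, -34.6 kcal/mol. As a second computed pair, the barrier in electronic energy above the separated molecules at B3LYP-D3(BJ)/def2-SVP in the gas phase for the trimethylsilyl member, 11.1 kcal/mol, is lower than that for the bromo member, 14.8 kcal/mol.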